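`c1ccc([C:8]([CH:1]=[C:2]=[O:10])=[O:4])cc1.C[C:6]#[CH:3]>>C[c:6]1[c:2](=[O:10])[cH:1][c:8](-c2ccccc2)[o:4][cH:3]1`

`C1CCC([C:8]([CH:1]=[C:2]=[O:10])=[O:4])C1.C[C:6]#[CH:3]>>C[c:6]1[c:2](=[O:10])[cH:1][c:8](C2CCCC2)[o:4][cH:3]1`

As drawn, from left to right, either reaction is a [4+2] cycloaddition of an alpha-oxoketene with an alkyne to a 4H-pyran-4-one.

In both the phenyl member and the cyclopentyl member, the alkyne partner is propyne, with a methyl group on C6 and a hydrogen on C3. The other partner in each is a ketene bearing an acyl group: C2 is double-bonded to O10 and to C1, C1 carries one hydrogen and is bonded to C8, and C8 is double-bonded to O4. Two bonds form and none breaks, in the same way in both members: O4-C3 links the carbonyl oxygen to the alkyne carbon that carries hydrogen, and C2-C6 links the ketene carbon to the alkyne carbon that carries methyl. As drawn, O4-C8 drops to a single bond, C8-C1 rises to a double bond, C1-C2 drops to a single bond, and C3-C6 drops to a double bond. The one group that differs stands on C8: a phenyl ring in one member and a cyclopentyl ring in the other. C8 belongs to neither new bond; it is directly bonded to O4, an end of O4-C3, and stands two bonds from C2. Each product is a six-membered ring of O4, C8, C1, C2, C6 and C3, with O10 as a carbonyl oxygen on C2.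

Every barrier below is computed at B3LYP-D3(BJ)/def2-SVP in the gas phase; which barrier is the lower is said only for gaps over 1.0 kcal/mol; no structure is optimised anew for the other kind of energy: geometries and harmonic frequencies are those of B3LYP-D3(BJ)/def2-SVP; for either member a barrier is the height above the separated molecules; zero-point-corrected means that the zero-point energy of the harmonic vibrations is added to the electronic energy.

In electronic energy one finds a barrier of 16.5 kcal/mol for the phenyl member and of 18.1 kcal/mol for the cyclopentyl member; between the two lies a gap of 1.6 kcal/mol, the phenyl member being the lower.

In the zero-point-corrected energy the barrier is 17.8 kcal/mol for the phenyl member and 19.4 kcal/mol for the cyclopentyl member; between the two lies a gap of 1.6 kcal/mol, the phenyl member being the lower.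

With the change of the kind of energy the phenyl member's barrier moves by +1.3 kcal/mol and the cyclopentyl member's by +1.3 kcal/mol; the gap, the cyclopentyl member's barrier less the phenyl member's, stays at +1.6 kcal/mol: no move, to the tenth.

For the 299 pairs counted in this class, which 216 reactions make up, a single barrier moves by a median of 1.0 kcal/mol, the gap of a pair by a median of 0.1 kcal/mol, signs left aside; eight of ten gaps keep within 0.2 kcal/mol; counted over the 196 pairs whose gap is called in electronic energy: the same order in the zero-point-corrected energy in 194, the other order in none, too close to call in 2; this pair is among those counted.

When a further pair of the class is taken up, carry the gap over from electronic energy to the zero-point-corrected energy unchanged and allow 0.2 kcal/mol, which covers eight cases of ten; the barriers themselves move at least twice as far: 1.0 kcal/mol in the median against 0.1 kcal/mol; none of these numbers says how accurate the harmonic treatment is.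

This pair's gap moves by 0.0 kcal/mol, within the 0.2 kcal/mol that eight of ten keep; the pair's order holds: the phenyl member has the lower barrier in electronic energy and in the zero-point-corrected energy.

How often such an estimate holds was counted on some computed cases of the class; for further cases it may hold less often.

Outside that comparison, on the same geometries, the more reliable ωB97M-V/def2-TZVP gives electronic barriers of 24.8 kcal/mol for the phenyl member and 25.8 kcal/mol for the cyclopentyl member.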